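On seeing `CC(=O)N[C:4](COC/[CH:9]=[CH:3]/[CH:2]=[CH2:1])=[CH2:8]>>CC(=O)N[C@:4]12COC[C@H:9]1[CH:3]=[CH:2][CH2:1][CH2:8]2`, the forecaster thought the pairing of the two reacting parts poor for a fast reaction.

The step drawn here, read from left to right, is an intramolecular Diels-Alder reaction.

Start with what the drawing shows. C1, C2, C3 and C9 form a conjugated chain with double bonds at C1-C2 and C3-C9. C4 and C8 carry a third double bond, and C4 also bears the nitrogen of the acetamido group. A methylene, the ether oxygen and a second methylene link C4 to C9. C1-C8 and C9-C4 form, while C2-C3 rises to a double bond and C1-C2, C3-C9 and C8-C4 drop to single bonds.

The forecaster reasoned that a plain diene would meet an alkene with the acetamido nitrogen donating into it. It reasoned that C8 would be nucleophilic and would engage C1 ahead of the other bond. The forecaster expected C9-C4 to be held back by the quaternary carbon forming at C4 and by the tether. C1-C8 should therefore be the shorter forming bond, and C9-C4 should stay the longer one. The forecaster thought the tether would remove much of the entropic cost of bringing two partners together. It reasoned that folding the tether would still cost energy, and it expected the amide to lose some conjugation as C4 pyramidalizes. The forecaster pictured a central transition state, with both bonds partly formed and the diene still conjugated.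

What has to be known to judge all this? Where the reacting carbons stand at the saddle point, how far their bonds have come, and how high the climb is. But is there a single saddle point to ask about at all? The path runs in one stage, through a saddle point with a single imaginary frequency of 461i cm-1. The ring fusion there is cis.

Take the bond at the far end of the chain from the tether. The calculation has C1-C8 measuring 1.54 Å at the product end of the path and C1-C8 measuring 2.09 Å at the transition state. The forecast of 2.20 Å for C1-C8 came out 0.11 Å too long, which counts as a hit.

And the bond that closes the tether into a ring? For this one the optimised structures give C9-C4 measuring 1.57 Å at the product end of the path and C9-C4 measuring 2.40 Å at the transition state. The forecast of 2.42 Å for C9-C4 came out 0.02 Å too long, which counts as a hit.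

Distances are only part of the question, so what moves across the saddle point? Of the stretching of the two forming bonds in the imaginary mode, C1-C8 makes up 70%.

How far have the bonds themselves come? By bond order is meant the Wiberg bond order in the IAO basis, by charge the IAO charge, at B3LYP-D3(BJ)/def2-SVP. The two new bonds appear with C1-C8 with a bond order of 0.46 at the transition state and C9-C4 with a bond order of 0.25. Along the old chain the calculation finds C1-C2 with a bond order of 1.44, C2-C3 with a bond order of 1.39 and C3-C9 with a bond order of 1.51. The remaining old bond stands as C8-C4 with a bond order of 1.43. Bond by bond, C1-C8 has made 46% of its change in bond order, and C9-C4 has made 27% of its change in bond order. On average the two forming bonds stand at 36% of their change in bond order. The blind forecast that the transition state would be central does not hold: the transition state is early.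

That leaves the energies, and a careful reader will want their terms settled beforehand: unless the sentence names something else, read every energy as free energy (low modes after Grimme, 1 M) at ωB97M-V/def2-TZVP on geometries from B3LYP-D3(BJ)/def2-SVP in the gas phase and every barrier as measured from the minimum at the reactant end of the path. Between its two ends the step has a -31.5 kcal/mol reaction energy at ωB97M-V/def2-TZVP//B3LYP-D3(BJ)/def2-SVP in the gas phase, in free energy (low modes after Grimme, 1 M), between the minima at the two ends of the path. The climb comes out as a 25.8 kcal/mol barrier at ωB97M-V/def2-TZVP//B3LYP-D3(BJ)/def2-SVP in the gas phase, in free energy (low modes after Grimme, 1 M), above the minimum at the reactant end of the path. The blind forecast of 26.0 kcal/mol for the barrier in free energy (low modes after Grimme, 1 M) above the minimum at the reactant end of the path at ωB97M-V/def2-TZVP//B3LYP-D3(BJ)/def2-SVP in the gas phase came out 0.2 kcal/mol too high, which counts as a hit.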